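As drawn, the reaction `Fc1ccc([C:3]#[N+:6][O-:9])cc1.c1csc([C:1]#[CH:8])c1>>Fc1ccc(-[c:3]2[n:6][o:9][cH:8][c:1]2-c2cccs2)cc1` joins a nitrile oxide to a terminal alkyne, and its companion `Fc1ccc([C:3]#[N+:6][O-:9])cc1.FC(F)(F)[C:1]#[CH:8]>>Fc1ccc(-[c:3]2[n:6][o:9][cH:8][c:1]2C(F)(F)F)cc1` differs from it in one group. In both, C3 of the nitrile oxide bonds to C1 of the alkyne, and O9 bonds to the terminal carbon C8. The varied group, a 2-thienyl ring in one member and a trifluoromethyl group in the other, stands directly on C1, an atom that gains a bond. C3 carries the fluorophenyl ring, and in the product the varied group sits on the neighbouring ring atom.

From the structures, the forecaster expected the trifluoromethyl group to pull electron density out of the triple bond and to make C8 the electrophilic end. It reasoned that the oxygen of the nitrile oxide would then meet C8 as a polarity match. The forecaster expected the compact group to sit beside the fluorophenyl ring at little cost. The 2-thienyl ring should stabilize the alkyne by conjugation, and that conjugation should be partly lost at the transition state. The forecaster expected the flat ring to meet the fluorophenyl ring unfavourably in this arrangement. The forecaster concluded that the trifluoromethyl member would have the lower barrier, and it guessed the size of the gap between the two.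

Unless something else is named, barriers are counted from the separated molecules and given in electronic energy, in the gas phase, at ωB97M-V/def2-TZVP//B3LYP-D3(BJ)/def2-SVP. The blind forecast that the trifluoromethyl member would have the lower barrier holds: the barrier in electronic energy above the separated molecules at ωB97M-V/def2-TZVP//B3LYP-D3(BJ)/def2-SVP in the gas phase for the 2-thienyl member, 14.1 kcal/mol, is higher than that for the trifluoromethyl member, 10.5 kcal/mol. On the size of the difference, the blind forecast of 3.0 kcal/mol for the gap by which the trifluoromethyl member would lie below the other, both barriers taken in electronic energy above the separated molecules at ωB97M-V/def2-TZVP//B3LYP-D3(BJ)/def2-SVP in the gas phase, came out 0.6 kcal/mol too small, which counts as a hit. In the direct comparison, the barrier in electronic energy above the separated molecules at ωB97M-V/def2-TZVP//B3LYP-D3(BJ)/def2-SVP in the gas phase of the 2-thienyl member lies 3.6 kcal/mol above that of the trifluoromethyl member.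

The two transition states can now be read side by side, and by bond order is meant the Wiberg bond order in the IAO basis, by charge the IAO charge, at B3LYP-D3(BJ)/def2-SVP. The varied group stands on C1, and the inquiry begins with the new bond C3-C1. The two members are about the same in the C3-C1 distance, the charge on C3 and the charge on O9, all at the transition state. The other new bond, O9-C8, closes the ring at the terminal carbon. In the optimised structures, O9-C8 at the transition state of the 2-thienyl member, 2.16 Å, is shorter than that bond at the transition state of the trifluoromethyl member, 2.20 Å. The two alkyne carbons carry the contrast in charge. On the carbon that bears the varied group, the charge on C1 at the transition state of the 2-thienyl member, -0.08 e, is more positive than that at the transition state of the trifluoromethyl member, -0.15 e. At the terminal carbon, the charge on C8 at the transition state of the trifluoromethyl member, -0.11 e, is more positive than that at the transition state of the 2-thienyl member, -0.14 e.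

How evenly the new bonds change is the next matter. O9-C8 and C3-C1 are about equally far along at the transition state of the trifluoromethyl member, and at the transition state of the 2-thienyl member, O9-C8 and C3-C1 are about equally far along. Along the path, the transition state is early in both members. The step ends at the products, where the reaction energy in electronic energy between the separate, relaxed molecules of the two sides at ωB97M-V/def2-TZVP//B3LYP-D3(BJ)/def2-SVP in the gas phase for the 2-thienyl member, -82.7 kcal/mol, is higher than that for the trifluoromethyl member, -88.9 kcal/mol. For a second reading of the same pair, the barrier in electronic energy above the separated molecules at B3LYP-D3(BJ)/def2-SVP in the gas phase for the trifluoromethyl member, 6.7 kcal/mol, is lower than that for the 2-thienyl member, 10.3 kcal/mol.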